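`C[N+:5](=[CH2:8])[CH-:1][C:9](C1OCCO1)=[C:7](C)[CH3:4]`

How far has the hydrogen H4 travelled on its way from C4 to C8 when the step reaches its transition state?

The structures come before any answer: `C[N+:5](=[CH2:8])[CH-:1][C:9](C1OCCO1)=[C:7](C)[CH3:4]>>C[N:5]([CH3:8])/[CH:1]=[C:9](/C1OCCO1)[C:7](C)=[CH2:4]`.

The step drawn here, read from left to right, is a [1,6] shift of hydrogen from a methyl group, cis to the dipole on the far carbon of the vinyl group, to the methylene end of a vinyl azomethine ylide, giving an N-methyl-1-aminodiene.

What can be read from the drawing? On the left, N5 holds a methyl group, a double bond to C8 and a single bond to C1. C1 is joined to C9, which bears a five-membered ring with two oxygens and a double bond to C7. C7 carries two methyl groups, and C4 is the carbon of one of them. In the drawn change, H4-C8 forms and H4-C4 breaks. The drawing also demands more in the same step: C4-C7 rises to a double bond, C9-C1 rises to a double bond, C7-C9 drops to a single bond, and N5-C8 drops to a single bond.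

Two things have to be known, then: what does the geometry at the saddle point look like, and how far have H4-C8 and H4-C4 each changed there? Is the structure a genuine saddle point at all? The calculation finds a single imaginary frequency of 815i cm-1. The optimised structure has lengths of 1.54 Å for H4-C8 and 1.27 Å for H4-C4 at the transition state. At the two ends of the path stand H4-C4 measuring 1.12 Å at the reactant end of the path and H4-C8 measuring 1.11 Å at the product end of the path.

Do lengths alone say how far each bond has come? Bond orders are the better measure to ask. Here, bond orders are Wiberg bond orders in the IAO basis and charges are IAO charges, at B3LYP-D3(BJ)/def2-SVP. The saddle point carries an H4-C8 bond order of 0.34 at the transition state and an H4-C4 bond order of 0.60. In terms of progress, H4-C8 has covered 32% of the way to its product bond order, and H4-C4 has covered 33% of the way to its product bond order. Is either bond out in front? H4-C4 and H4-C8 are about equally far along at the transition state.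

What charge does the moving hydrogen carry? The computed values give H4 with a charge of 0.13 e at the reactant end of the path and H4 with a charge of 0.14 e at the transition state. The carbon it departs from appears as C4 with a charge of -0.39 e at the reactant end of the path and C4 with a charge of -0.38 e at the transition state. Its destination appears as C8 with a charge of -0.35 e at the reactant end of the path and C8 with a charge of -0.32 e at the transition state.

Where between reactant and product does this structure lie? The transition state is early, and the path runs in one stage.

Only now does energy enter. The level is ωB97M-V/def2-TZVP//B3LYP-D3(BJ)/def2-SVP in the gas phase, the energies are given in electronic energy and a barrier is counted from the reactant at its lowest located minimum, unless something else is named. How high is the climb? The path has a barrier that comes to 6.7 kcal/mol above the reactant at its lowest located minimum, in electronic energy at ωB97M-V/def2-TZVP//B3LYP-D3(BJ)/def2-SVP in the gas phase. And where does the step end? It ends with a -26.8 kcal/mol reaction energy between the reactant and the product, each at its lowest located minimum, in electronic energy at ωB97M-V/def2-TZVP//B3LYP-D3(BJ)/def2-SVP in the gas phase.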